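`C=[C:2](C)[C@@H:7]1[C@:1]([CH:5]=C)([CH3:10])[CH2:4][CH2:3][C@H:8]([C:9]2=CC[C@H](C(C)(C)O)OC2)[CH2:6]1`

Start with what hangs on the ring: C1 carries both a vinyl group, C5, and a methyl, C10; its neighbour C7 carries an isopropenyl group through C2; and C8 carries a dihydropyranyl ring through C9, whose far end holds a tertiary alcohol tail. Here is the whole molecule.

`C=[C:2](C)[C@@H:7]1[C@:1]([CH:5]=C)([CH3:10])[CH2:4][CH2:3][C@H:8]([C:9]2=CC[C@H](C(C)(C)O)OC2)[CH2:6]1`

The part that moves is the ring C1-C4-C3-C8-C6-C7, closed by the bond from C7 back to C1. C1 is quaternary, C7 and C8 are methine carbons, and C3, C4 and C6 are plain methylenes. No bond forms or breaks: this is a cyclohexane ring leaving its chair. In the chair, C5 on C1 is equatorial, C10 on C1 is axial, C9 on C8 is equatorial and C2 on C7 is equatorial. The path starts from this chair, which need not be the lower one. Behind both energies and geometries stands OrbMol v2 (a neural network potential).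

Working blind from the drawing and the motion, the forecaster began with the chair and saw little to release, with the large groups on C7 and C8 and the vinyl on C1 out of each other's way and only the methyl C10 pressing on ring hydrogens at C3 and C6. It took the unsubstituted ring as its baseline for both the climb and the end point. It reasoned that leaving the chair meant flattening part of the ring and eclipsing bonds on the way, and that torsion about C1-C7 was costly, with vinyl, methyl and isopropenyl packed together there. It therefore sent the ring along the less hindered side, through C3-C4 and C8-C6, which kept the barrier at the baseline or a little above. In the twist-boat it saw C10 shedding some of its contacts, a small saving. Against that it set C2 and C9 turning to dodge contacts across the boat, some shifting strain between vinyl and isopropenyl, and a faint attraction between these groups, and it judged that these roughly cancelled and left the end a little below or near the parent gap. It treated the oxygen ring and its hydroxyl-bearing tail as remote and passive.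

Now the calculation, which followed the ring along a single path. The potential stands in for ωB97M-V with def2-TZVPD. The ring starts as a chair and finishes as a twist-boat. The measure is gas-phase electronic energy, from the starting minimum. How high is the climb out of the chair? The ring faces a 12.4 kcal/mol barrier. The barrier rests on a single initial conformer. For the barrier the guess was 10.8 kcal/mol, 1.6 kcal/mol too low. At the top of the barrier the total pucker of the ring comes to 0.59 Å; it is 0.58 Å in the chair and 0.80 Å in the twist-boat. And what does the ring pay to sit at the end of the path? The second minimum sits 4.7 kcal/mol above the first. On the end minus the start the forecaster named 5.0 kcal/mol, which is 0.3 kcal/mol too high. The ring then sits behind a barrier of 7.7 kcal/mol for the way back. The opposite chair lies beyond this step and was not computed.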